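`[H]/N=[C:6](\C)[NH:1][CH:4](C)[NH2:3]`

Two bonds have to break, C6-N1 and N3-C4, and one new bond, C6-N3, forms. Written out with its labels, the step is `[H]/N=[C:6](\C)[NH:1][CH:4](C)[NH2:3]>>[H]/[N:1]=[CH:4]\C.[H]/N=[C:6](\C)[NH2:3]`.

What do the drawn structures say about it? In the reactant `[H]/N=[C:6](\C)[NH:1][CH:4](C)[NH2:3]` the carbon C4 carries both nitrogens, N1 and N3, and N1 is in turn joined to the amidine carbon C6. The amino nitrogen N3 has to pass from C4 to C6, while N1 leaves C6 and stays with C4. In the products C4-N1 rises to a double bond, which gives the imine `[H]/N=C\C`, and C6 now bears N3 in the amidine `[H]/N=C(\C)N`.

Which atoms take part at the saddle point? They are C6, N1, C4 and N3, and there they form a ring of four atoms.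

Where do the geometries come from? The saddle point and the minima on both sides of it were optimised at B3LYP-D3(BJ)/def2-SVP in the gas phase. Every other level named below is a single point on those geometries.

How are the energies counted? Throughout, barriers are counted from the minimum at the reactant end of the path; unless something else is named they are given in electronic energy, in the gas phase, at B3LYP-D3(BJ)/def2-SVP.

Two things are open. How far does the barrier of this step differ when another level is applied to the same set of geometries? And how high is it at each level?

The shifts come before the barriers themselves. For the same method with the dispersion term left out, going from B3LYP-D3(BJ)/def2-SVP to B3LYP/def2-SVP//B3LYP-D3(BJ)/def2-SVP, in electronic energy in the gas phase, moves the barrier, counted from the minimum at the reactant end of the path, by 0.7 kcal/mol, which counts as about the same.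

What does the next level in the series do? In the calculation, going from B3LYP-D3(BJ)/def2-SVP to M06-2X/def2-TZVP//B3LYP-D3(BJ)/def2-SVP, in electronic energy in the gas phase, moves the barrier, counted from the minimum at the reactant end of the path, by 0.2 kcal/mol, which counts as about the same.

Now the barriers, level by level in the same order. For this exchange of N3 between C4 and C6, on the geometries optimised at B3LYP-D3(BJ)/def2-SVP, the saddle point's and those of the minima on both sides, the barrier in electronic energy above the minimum at the reactant end of the path in the gas phase comes to 64.4 kcal/mol at B3LYP-D3(BJ)/def2-SVP, 65.2 kcal/mol at B3LYP/def2-SVP, 64.3 kcal/mol at M06-2X/def2-TZVP and 63.4 kcal/mol at ωB97M-V/def2-TZVP.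

What remains is the energy between the two ends of the path. At the geometry's own level the calculation finds a reaction energy of 11.3 kcal/mol in electronic energy between the minima at the two ends of the path at B3LYP-D3(BJ)/def2-SVP in the gas phase.

Next in the order of levels comes a reaction energy of 10.7 kcal/mol in electronic energy between the minima at the two ends of the path at B3LYP/def2-SVP//B3LYP-D3(BJ)/def2-SVP in the gas phase.

The third level yields a reaction energy of 11.6 kcal/mol in electronic energy between the minima at the two ends of the path at M06-2X/def2-TZVP//B3LYP-D3(BJ)/def2-SVP in the gas phase.

For the fourth level the single points give a reaction energy of 11.0 kcal/mol in electronic energy between the minima at the two ends of the path at ωB97M-V/def2-TZVP//B3LYP-D3(BJ)/def2-SVP in the gas phase.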